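`C[O:1][CH:3](C)/[N:5]=[CH:9]\C`

Let's start at the board with what the drawing gives us. C3 carries four things: the oxygen O1 with its methyl group, a methyl group of its own, a hydrogen and the nitrogen N5. N5 is double-bonded to C9, and C9 holds a methyl group and a hydrogen. So each carbon beside N5 has a methyl group and a hydrogen, and the methoxy group is the one difference between them. Here is the reaction as we draw it: `C[O:1][CH:3](C)/[N:5]=[CH:9]\C>>C[O:1][CH:9](C)/[N:5]=[CH:3]/C`.

Reading across the arrow, we see that the methoxy group has changed carbons. C9-O1 forms and C3-O1 breaks, while C9-N5 drops to a single bond and C3-N5 rises to a double bond. At the saddle point, the reacting atoms O1, C3, N5 and C9 form a ring of four atoms. We locate that saddle point and the minima on both sides at B3LYP-D3(BJ)/def2-SVP, the geometry's own level. The other two levels, M06-2X/def2-TZVP and ωB97M-V/def2-TZVP, are single points on those geometries.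

So what do we want to know? How high does the saddle point stand at each level? How far apart do the levels put it? And what separates the two ends of the path?

Before any energy goes on the board, we fix one convention: unless something else is named, an energy here is an electronic energy at B3LYP-D3(BJ)/def2-SVP in the gas phase, and a barrier is counted from the minimum at the reactant end of the path. The geometry's own level gives us a barrier in electronic energy above the minimum at the reactant end of the path at B3LYP-D3(BJ)/def2-SVP in the gas phase that comes to 58.2 kcal/mol. The next single point brings a barrier in electronic energy above the minimum at the reactant end of the path at M06-2X/def2-TZVP//B3LYP-D3(BJ)/def2-SVP in the gas phase that comes to 65.1 kcal/mol. The remaining one brings a barrier in electronic energy above the minimum at the reactant end of the path at ωB97M-V/def2-TZVP//B3LYP-D3(BJ)/def2-SVP in the gas phase that comes to 60.8 kcal/mol.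

Now we set the two ends of the path against each other. We begin with a reaction energy of -5.7 kcal/mol in electronic energy between the minima at the two ends of the path at B3LYP-D3(BJ)/def2-SVP in the gas phase. Next on the board goes a reaction energy of -5.2 kcal/mol in electronic energy between the minima at the two ends of the path at M06-2X/def2-TZVP//B3LYP-D3(BJ)/def2-SVP in the gas phase. The third entry is a reaction energy of -5.5 kcal/mol in electronic energy between the minima at the two ends of the path at ωB97M-V/def2-TZVP//B3LYP-D3(BJ)/def2-SVP in the gas phase.

Back at the saddle point, we take the differences in the same order of levels. Going from B3LYP-D3(BJ)/def2-SVP to M06-2X/def2-TZVP//B3LYP-D3(BJ)/def2-SVP, in electronic energy in the gas phase, raises the barrier, counted from the minimum at the reactant end of the path, by 7.0 kcal/mol. And going from B3LYP-D3(BJ)/def2-SVP to ωB97M-V/def2-TZVP//B3LYP-D3(BJ)/def2-SVP, in electronic energy in the gas phase, raises the barrier, counted from the minimum at the reactant end of the path, by 2.6 kcal/mol.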